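Which bonds change in `[CH:8]#[CH:4].C1CO[BH:3]O1>>C1CO[B:3]([CH:8]=[CH2:4])O1`, and how far does its barrier depend on the kind of calculation that gives it?

C8-B3 and C4-H3 have to be made, and B3-H3 has to be broken. As drawn, from left to right, this step is a hydroboration of an alkyne by a free monomeric borane, boron and hydrogen adding to one side over four centres. The alkyne is ethyne, `[CH:8]#[CH:4]`: C8 and C4 are joined by a triple bond, and each of them carries one hydrogen. The borane, `[BH:3]1OCCO1`, has its boron, B3, in a five-membered ring: two oxygens are bonded to B3, and two methylene carbons link those oxygens to each other. H3 completes the three neighbours of B3. In the product, `[CH2:4]=[CH:8][B:3]1OCCO1`, C8-C4 is a double bond; C8 bears B3 and its own hydrogen, and C4 bears its own hydrogen and the former H3.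

Gas phase, electronic energies, barriers from the separated molecules; the geometries come from B3LYP-D3(BJ)/def2-SVP. This step's barrier is 36.2 kcal/mol at M06-2X/def2-TZVP and 36.0 kcal/mol at ωB97M-V/def2-TZVP: it moves by -0.2 kcal/mol. The moves of 126 steps computed alike in its class have the median -0.7 kcal/mol; eight of ten of those steps lie between -1.6 kcal/mol and -0.2 kcal/mol: this step lies at the upper edge of that span. The median move of the class, -0.7 kcal/mol, falls short of the allowance in size, so the allowance weighs more; for a next step of this class computed alike, add the class's median to its barrier at M06-2X/def2-TZVP and allow 0.9 kcal/mol either way for the barrier at ωB97M-V/def2-TZVP: the sum lay that near in eight of ten or more of the steps counted. With nothing added this step's barrier at M06-2X/def2-TZVP lies 0.2 kcal/mol from the one at ωB97M-V/def2-TZVP; the class's median brings it to 35.5 kcal/mol, which is 0.5 kcal/mol off: within the allowance; on this step the median added makes the miss larger, not smaller. This step belongs to the 126 steps counted.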